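`O=C[c:8]1[cH:4][cH:7][cH:11][c:3]([O:9][CH2:12][CH:2]=[CH2:1])[cH:6]1`

Two bonds carry this step: C6-C1 forms and O9-C12 breaks. The reactant `[CH2:1]=[CH:2][CH2:12][O:9][c:3]1[cH:11][cH:7][cH:4][c:8](C=O)[cH:6]1` is an allyl aryl ether, with O9 joined to the ring carbon C3 on one side and to the allyl methylene C12 on the other. C6 is the ring carbon that stands between C3 and C8, and C8 bears the aldehyde group. The terminal allyl carbon C1 attaches to C6 while O9 lets go of C12, so the allyl group arrives turned end for end. In the drawn structures C3-O9 rises to a double bond, C12-C2 rises to a double bond and C2-C1 drops to a single bond. The product `[CH2:12]=[CH:2][CH2:1][C@@H:6]1[C:3](=[O:9])[CH:11]=[CH:7][CH:4]=[C:8]1C=O` is a cyclohexadienone in which C6 carries four single bonds, one of them to hydrogen. The bonds C6-C3 and C8-C6 are single in it, and C4-C8 and C11-C7 are double. At the saddle point the atoms C1, C2, C12, O9, C3 and C6 make up a six-membered ring in a chair shape, and bonds outside that ring change as well. The geometries of the saddle point and of the minima on both sides were optimised at B3LYP-D3(BJ)/def2-SVP. Every other level is a single point on those geometries. How high is the barrier, and by how much does the number differ when another level is applied to the same structures? The convention comes before any energy: unless something else is named, an energy here is an electronic energy at B3LYP-D3(BJ)/def2-SVP in the gas phase, and a barrier is counted from the reactant at its lowest located minimum. The shifts are taken level by level, beginning with the change of basis set alone: going from B3LYP-D3(BJ)/def2-SVP to B3LYP-D3(BJ)/def2-TZVP//B3LYP-D3(BJ)/def2-SVP, in electronic energy in the gas phase, lowers the barrier, counted from the reactant at its lowest located minimum, by 1.9 kcal/mol. For the next level, going from B3LYP-D3(BJ)/def2-SVP to PBE0-D3(BJ)/def2-TZVP//B3LYP-D3(BJ)/def2-SVP, in electronic energy in the gas phase, raises the barrier, counted from the reactant at its lowest located minimum, by 1.3 kcal/mol. Then, going from B3LYP-D3(BJ)/def2-SVP to M06-2X/6-311+G(d,p)//B3LYP-D3(BJ)/def2-SVP, in electronic energy in the gas phase, raises the barrier, counted from the reactant at its lowest located minimum, by 5.4 kcal/mol. For the two remaining levels, going from B3LYP-D3(BJ)/def2-SVP to ωB97X-D/def2-TZVP//B3LYP-D3(BJ)/def2-SVP, in electronic energy in the gas phase, raises the barrier, counted from the reactant at its lowest located minimum, by 6.1 kcal/mol, and going from B3LYP-D3(BJ)/def2-SVP to ωB97M-V/def2-TZVP//B3LYP-D3(BJ)/def2-SVP, in electronic energy in the gas phase, raises the barrier, counted from the reactant at its lowest located minimum, by 5.9 kcal/mol. The barriers themselves come in the same order. The geometry's own level yields a 33.0 kcal/mol barrier in electronic energy above the reactant at its lowest located minimum at B3LYP-D3(BJ)/def2-SVP in the gas phase. With the other basis set the calculation finds a 31.1 kcal/mol barrier in electronic energy above the reactant at its lowest located minimum at B3LYP-D3(BJ)/def2-TZVP//B3LYP-D3(BJ)/def2-SVP in the gas phase. Next stands a 34.3 kcal/mol barrier in electronic energy above the reactant at its lowest located minimum at PBE0-D3(BJ)/def2-TZVP//B3LYP-D3(BJ)/def2-SVP in the gas phase. The fourth entry is a 38.4 kcal/mol barrier in electronic energy above the reactant at its lowest located minimum at M06-2X/6-311+G(d,p)//B3LYP-D3(BJ)/def2-SVP in the gas phase. The last two single points give a 39.1 kcal/mol barrier in electronic energy above the reactant at its lowest located minimum at ωB97X-D/def2-TZVP//B3LYP-D3(BJ)/def2-SVP in the gas phase and a 38.9 kcal/mol barrier in electronic energy above the reactant at its lowest located minimum at ωB97M-V/def2-TZVP//B3LYP-D3(BJ)/def2-SVP in the gas phase.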